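`C/[N+:3]([O-:2])=[CH:8]/C1CC1.C[C:1]#[CH:4]>>C[N:3]1[O:2][CH:4]=[C:1](C)[C@@H:8]1C1CC1`

`CC(=O)/[CH:8]=[N+:3](/C)[O-:2].C[C:1]#[CH:4]>>CC(=O)[C@@H:8]1[N:3](C)[O:2][CH:4]=[C:1]1C`

As drawn, from left to right, either reaction is a 1,3-dipolar cycloaddition of a nitrone to an alkyne.

What stays the same in both the cyclopropyl member and the acetyl member is the alkyne, propyne, and the core of the nitrone. In propyne a triple bond joins C1, which carries a methyl group, to C4, which carries a hydrogen. In the nitrone, N3 carries a methyl group and a formal positive charge, O2 is single-bonded to N3 and carries a formal negative charge, and C8 is double-bonded to N3 and carries a hydrogen. Two bonds form in each reaction: C8-C1 and O2-C4. No bond breaks outright as drawn. C8-N3 drops to a single bond, and C1-C4 drops to a double bond. The one change between the two reactions is the group on C8, an atom that gains a bond. In the cyclopropyl member that group is a three-membered carbon ring, attached through one ring carbon. In the acetyl member it is a carbonyl carbon bearing a methyl group. Each product is a neutral five-membered ring running N3, O2, C4, C1, C8, with a double bond between C4 and C1, a methyl group on N3 and on C1, and the changed group on C8, which is now a stereocentre.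

All barriers here are electronic energies from one level, B3LYP-D3(BJ)/def2-SVP; the geometries come from the gas phase for both media; two barriers that lie 1.0 kcal/mol or less apart count as too close to call; the zero of both barriers is the separated molecules.

In the gas phase the barrier is 12.1 kcal/mol for the cyclopropyl member and 9.5 kcal/mol for the acetyl member, a gap of 2.6 kcal/mol with the acetyl member as the lower.

In a conductor-like polarizable continuum model of toluene the calculation gives 14.4 kcal/mol for the cyclopropyl member and 11.9 kcal/mol for the acetyl member, a gap of 2.5 kcal/mol with the acetyl member as the lower.

Between the gas phase and the conductor-like model of toluene the two barriers move by +2.3 kcal/mol (the cyclopropyl member) and +2.4 kcal/mol (the acetyl member); the acetyl member's barrier less the cyclopropyl member's makes a gap of -2.6 kcal/mol before the change and of -2.5 kcal/mol after, a move of 0.1 kcal/mol.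

For the 266 pairs counted in this class, which 274 reactions make up, 2.2 kcal/mol is the median size of a barrier's move and 0.2 kcal/mol that of a gap's; eight of ten gaps move by 0.4 kcal/mol or less; where the gap is called in the gas phase, in 183 pairs, the order holds in the conductor-like model of toluene in 173, turns in none and is too close to call in 10; this pair is among those counted.

As for a further pair of this class, the gap in the conductor-like model of toluene is estimated as the gap in the gas phase, plus or minus 0.4 kcal/mol in eight cases of ten; against a gap's 0.2 kcal/mol, a barrier's own median move is 2.2 kcal/mol: twice as much or more; these numbers are on the change of medium alone, not on how true the continuum model is.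

This pair's gap moves by 0.1 kcal/mol, within the 0.4 kcal/mol that eight of ten keep; the pair's order holds: the acetyl member has the lower barrier in the gas phase and in the conductor-like model of toluene.

How often such an estimate holds was counted on some computed cases of the class; for further cases it may hold less often.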